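The forecaster could see the drawn structures, the bonds that change, the level and the medium, but it could see no number of the calculation. The reaction as drawn is `C[C:6](N)=[N+:1]=[C-:7][CH3:9]>>C[CH:6](N)[N:1]=[C:7]=[CH2:9]`. H9 sits on C9, the methyl carbon attached to C7. C7 carries the formal negative charge and is joined to N1, which carries the formal positive charge. N1 is joined in turn to C6, and C6 bears a methyl group and an amino group. The hydrogen moves from C9 to C6: C9-H9 breaks and C6-H9 forms. C9-C7 rises to a double bond, and C6-N1 drops to a single bond. The drawn product carries no formal charges, and N1, C7 and C9 end up in a cumulated chain.

The forecaster reasoned that C7 was a carbanion beside a positive N1 and that C6 was an electrophilic carbon. It reasoned that H9 would move with its electron pair, as a hydride. The forecaster thought the charge-separated reactant would collapse into a neutral product with a large release of energy. By that logic the transition state should be early, with C9-H9 only modestly stretched and C6-H9 still long. The forecaster mistook C9, which is α to the C7-N1 double bond, for an unactivated methyl carbon, and argued that a hydride shift from it through a cyclic geometry would be costly in itself. The amino group on C6 should ease the shift by supporting positive character at that carbon. The forecaster judged the barrier from that balance and guessed a figure for it and for both lengths.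

Now for what the calculation finds. What follows is electronic energy at M06-2X/def2-TZVP on geometries from B3LYP-D3(BJ)/def2-SVP in the gas phase wherever nothing else is named, with each barrier counted from the minimum at the reactant end of the path. The hydrogen shift comes with a single imaginary frequency of 1458i cm-1. A chemist planning around this step asks first what it costs and what it pays back. Over the whole step the calculation arrives at a reaction energy in electronic energy between the minima at the two ends of the path at M06-2X/def2-TZVP//B3LYP-D3(BJ)/def2-SVP in the gas phase that comes to -19.8 kcal/mol. The climb itself comes out as a barrier of 44.3 kcal/mol in electronic energy above the minimum at the reactant end of the path at M06-2X/def2-TZVP//B3LYP-D3(BJ)/def2-SVP in the gas phase. The blind forecast of 26.0 kcal/mol for the barrier in electronic energy above the minimum at the reactant end of the path at M06-2X/def2-TZVP//B3LYP-D3(BJ)/def2-SVP in the gas phase was 18.3 kcal/mol too low.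

Next comes the question of where the hydrogen stands on its way across. The new bond ends with C6-H9 at 1.11 Å at the product end of the path. The calculation places C6-H9 at 1.54 Å at the transition state. The forecast of 1.50 Å for C6-H9 was 0.04 Å too short, which counts as a hit. The bond being given up begins with C9-H9 at 1.11 Å at the reactant end of the path and comes to C9-H9 at 1.44 Å at the transition state. The forecast of 1.30 Å for C9-H9 was 0.14 Å too short. C9-H9 at the transition state, 1.44 Å, is shorter than C6-H9, 1.54 Å.

Lengths are one yardstick, and electrons give a second one. Here by bond order is meant the Wiberg bond order in the IAO basis, by charge the IAO charge, at B3LYP-D3(BJ)/def2-SVP. The two bonds to H9 come in at a C6-H9 bond order of 0.42 at the transition state and a C9-H9 bond order of 0.50. In the chain of heavy atoms the calculation reports a C9-C7 bond order of 1.37 and a C6-N1 bond order of 0.98. For the moving hydrogen it has H9 with a charge of 0.11 e at the reactant end of the path and H9 with a charge of 0.06 e at the transition state. For the receiving carbon it has C6 with a charge of 0.17 e at the reactant end of the path and C6 with a charge of 0.14 e at the transition state.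

The next thing to ask is how the two bonds to the hydrogen share the work. Along the path C9-H9 and C6-H9 change together. C6-H9 makes up 49% of the stretching of the two forming and breaking bonds in the imaginary mode, and C9-H9 makes up 51% of the stretching of the two forming and breaking bonds in the imaginary mode. The optimised structure has a synchronicity of 0.97 at the transition state. At the transition state, C9-H9 and C6-H9 are about equally far along, and along the path the bonds change in one stage. C6-H9 has covered 45% of the way to its product bond order at the transition state, and C9-H9 has covered 48% of the way to its product bond order. On average the two forming and breaking bonds stand at 46% of their change in bond order. The blind forecast that the transition state would be early does not hold: the saddle point is central.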